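Which groups sit on the reacting atoms in `CS(=O)(=O)[C:6]([CH:4]=[CH2:8])=[CH2:5].N#C/[CH:9]=[CH:2]/Cl>>CS(=O)(=O)[C:6]1=[CH:4][CH2:8][C@H:2](Cl)[C@@H:9](C#N)[CH2:5]1`? The step drawn here, read from left to right, is a Diels-Alder reaction.

The diene `[CH2:8]=[CH:4][C:6](=[CH2:5])S(C)(=O)=O` has four carbons in a row: C5, C6, C4 and C8. C5 and C8 are bare methylene ends. A methylsulfonyl group sits on C6, an inner carbon next to C5, and the other inner carbon, C4, carries a hydrogen. The dienophile `N#C/[CH:9]=[CH:2]/Cl` is a two-carbon alkene: C9 bears a cyano group and a hydrogen, C2 bears a chlorine and a hydrogen, and the cyano group and the chlorine stand trans across the C2-C9 double bond.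

Which bonds change? Two new bonds form, C8-C2 and C5-C9. The methylene end beside C4 meets the chlorine-bearing carbon, and the methylene end beside C6 meets the cyano-bearing carbon. C2-C9 drops to a single bond. C8-C4 drops to a single bond. C6-C5 drops to a single bond. C4-C6 rises to a double bond. At the saddle point the reacting atoms form a ring of six atoms, and the shape is exo, with the cyano group as reference.

What is new in the product? `CS(=O)(=O)[C:6]1=[CH:4][CH2:8][C@H:2](Cl)[C@@H:9](C#N)[CH2:5]1` has a ring of six carbons. C2 now bears the chlorine and C9 the cyano group as neighbouring saturated ring carbons, each drawn with a defined configuration.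

In this class two molecules meet at the saddle point; level, geometries and harmonic frequencies: B3LYP-D3(BJ)/def2-SVP; ideal gases, 298.15 K, 1 atm each; barriers count from the separated molecules.

The Gibbs free energy of activation is the electronic barrier plus the changes in zero-point energy and thermal enthalpy, plus the entropy term, which is minus the temperature times the change in entropy.

This step has an electronic barrier of 11.5 kcal/mol; in free energy it stands at 25.8 kcal/mol: a correction of +14.3 kcal/mol.

The entropy term alone comes to +13.5 kcal/mol: at the saddle point two molecules move as one unit, and free motion has turned into vibration.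

The class is counted over 3,917 steps: their median correction is +15.0 kcal/mol, and four in five of them fall between +14.2 kcal/mol and +15.8 kcal/mol; the step told here lies inside that range.

To estimate a further step of this class, add 15.0 kcal/mol to its electronic barrier and expect to be within 0.8 kcal/mol, as for at least four in five counted steps.

For this step the sum is 26.5 kcal/mol, the computed barrier 25.8 kcal/mol: a gap of 0.7 kcal/mol, inside the margin.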